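`C[C:4](C)=[N+:2]=[N-:7].FC(F)(F)[N:5]=[CH2:6]`

Two methyl groups sit on C4 of the diazo compound `C[C:4](C)=[N+:2]=[N-:7]`, and a trifluoromethyl group sits on N5 of the imine `FC(F)(F)[N:5]=[CH2:6]`, whose C6 is a methylene end; the product side holds the single molecule `C[C:4]1(C)[N:2]=[N:7][N:5](C(F)(F)F)[CH2:6]1`. As drawn, from left to right, this step is a 1,3-dipolar cycloaddition of a diazo compound to an imine. In the diazo compound, C4 is doubly bonded to N2, and N2 is doubly bonded to the terminal N7; N2 carries the formal positive charge and N7 the formal negative one. C4 bears two carbons and no hydrogen. In the imine, N5 and C6 share a double bond, C6 carries two hydrogens, and the carbon of the trifluoromethyl group holds three fluorines. The product is one ring of five atoms, C4, N2, N7, N5 and C6, with three nitrogens and two carbons, and it has no formal charge on any atom. Two bonds are new. C4-C6 forms between the dimethyl-bearing carbon of the diazo compound and the methylene carbon of the imine, and N7-N5 forms between the terminal nitrogen and the nitrogen that bears the trifluoromethyl group. C4-N2 drops to a single bond, and C6-N5 drops to a single bond. In the ring, the one double bond joins N2 to N7. The comparison is of electronic energies in the gas phase; only the level of the energy changes: the geometries are those of B3LYP-D3(BJ)/def2-SVP; a reaction energy is the difference between the separate, relaxed molecules of the two sides. From B3LYP-D3(BJ)/def2-SVP to ωB97M-V/def2-TZVP this step's reaction energy goes from -30.2 kcal/mol to -34.3 kcal/mol; that is a shift of -4.1 kcal/mol. In this class, with 68 steps counted, the shift has its median at -2.1 kcal/mol; -3.3 kcal/mol to -1.1 kcal/mol holds eight of ten; among those counted, this step lies under that span. For a further step in this class, the reaction energy at ωB97M-V/def2-TZVP is estimated as the one at B3LYP-D3(BJ)/def2-SVP less 2.1 kcal/mol, allowing 1.2 kcal/mol (how far the span above reaches from its median); it is the shift's spread that the margin measures: how near either level comes to the true value is another matter. Worked on this step, -30.2 kcal/mol less 2.1 kcal/mol makes -32.3 kcal/mol; the value computed at ωB97M-V/def2-TZVP is -34.3 kcal/mol; 2.0 kcal/mol apart, outside the margin.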